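The bonds to be made and broken stand in the reaction as drawn: `CS(=O)(=O)[N:5]=[N+:6]=[N-:7].CC(=O)[C:2](C)=[CH2:8]>>CC(=O)[C@:2]1(C)[N:5](S(C)(=O)=O)[N:6]=[N:7][CH2:8]1`. Two bonds form, N5-C2 and N7-C8. Nothing drawn here breaks outright, yet C2-C8 drops to a single bond and N5-N6 drops to a single bond. C2 carries a methyl group and an acetyl group, C8 is a methylene end, and N5 carries the methylsulfonyl group, which it keeps in the product. The step drawn here, read from left to right, is a 1,3-dipolar cycloaddition of an azide to an alkene.

What do we have to know about the saddle point itself? The reacting atoms there form a ring of five atoms, C2, N5, N6, N7 and C8. It is s-cis: the oxygen of the carbonyl group on C2 lies on the same side of its bond to C2 as the double bond C2-C8.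

A sceptic asks next where that structure comes from. The saddle point and the minima on both sides were optimised at B3LYP-D3(BJ)/def2-SVP, and every other level here is a single point on those structures. One convention covers what comes next: here the level is B3LYP-D3(BJ)/def2-SVP in the gas phase, energies are told in electronic energy and a barrier is measured from the separated molecules, save where something else is named.

How much of a barrier belongs to the level that reports it? Each single point has to answer for itself. Take one other method on a small basis set: going from B3LYP-D3(BJ)/def2-SVP to M06-2X/6-31G(d)//B3LYP-D3(BJ)/def2-SVP, in electronic energy in the gas phase, raises the barrier, counted from the separated molecules, by 5.4 kcal/mol. A further method brings its own answer: going from B3LYP-D3(BJ)/def2-SVP to ωB97X-D/def2-SVP//B3LYP-D3(BJ)/def2-SVP, in electronic energy in the gas phase, raises the barrier, counted from the separated molecules, by 5.1 kcal/mol. That method has one more basis set to test: going from B3LYP-D3(BJ)/def2-SVP to ωB97X-D/6-311+G(d,p)//B3LYP-D3(BJ)/def2-SVP, in electronic energy in the gas phase, raises the barrier, counted from the separated molecules, by 6.2 kcal/mol.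

Those are differences, so what are the barriers themselves? The level of the optimisation assigns the step an 8.1 kcal/mol barrier above the separated molecules, in electronic energy at B3LYP-D3(BJ)/def2-SVP in the gas phase. The first single point assigns a 13.5 kcal/mol barrier above the separated molecules, in electronic energy at M06-2X/6-31G(d)//B3LYP-D3(BJ)/def2-SVP in the gas phase. The second brings a 13.2 kcal/mol barrier above the separated molecules, in electronic energy at ωB97X-D/def2-SVP//B3LYP-D3(BJ)/def2-SVP in the gas phase. The third brings a 14.3 kcal/mol barrier above the separated molecules, in electronic energy at ωB97X-D/6-311+G(d,p)//B3LYP-D3(BJ)/def2-SVP in the gas phase.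

One question remains open: what separates the two ends of the step, the reactants `CS(=O)(=O)N=[N+]=[N-]` and `C=C(C)C(C)=O` on one side and the product `CC(=O)[C@@]1(C)CN=NN1S(C)(=O)=O` on the other? The level of the optimisation gives a -27.5 kcal/mol reaction energy between the separate, relaxed molecules of the two sides, in electronic energy at B3LYP-D3(BJ)/def2-SVP in the gas phase. The first single point gives a -33.0 kcal/mol reaction energy between the separate, relaxed molecules of the two sides, in electronic energy at M06-2X/6-31G(d)//B3LYP-D3(BJ)/def2-SVP in the gas phase. The second comes to a -33.7 kcal/mol reaction energy between the separate, relaxed molecules of the two sides, in electronic energy at ωB97X-D/def2-SVP//B3LYP-D3(BJ)/def2-SVP in the gas phase. The third comes to a -30.0 kcal/mol reaction energy between the separate, relaxed molecules of the two sides, in electronic energy at ωB97X-D/6-311+G(d,p)//B3LYP-D3(BJ)/def2-SVP in the gas phase.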